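I start with the groups. In `CC(=O)[C:5]#[N+:2][N-:8]C`, C5 carries the acetyl group. C5 is triple-bonded to N2, and N2 bears the positive formal charge. N8 is the next atom along the chain. It bears the negative formal charge and a methyl group. The chain C5, N2, N8 has a carbon at one end and a nitrogen at the other. Those two ends are the atoms that react.

In `CC(C)(C)[C:7]#[CH:4]`, C7 carries the tert-butyl group and C4 carries one hydrogen. C7 and C4 are joined by a triple bond.

Now the product side. In `CC(=O)[c:5]1[n:2][n:8](C)[c:7](C(C)(C)C)[cH:4]1`, the acetyl group sits on C5, the tert-butyl group sits on C7, and the methyl group sits on N8. C4 keeps its hydrogen. The molecule holds a ring of five atoms and carries no formal charge. N2 stands between C5 and N8. Ring atoms C5, N2 and N8 come from the first molecule. C4 and C7 come from the second. C5 is now bonded to C4, and N8 to C7. So two bonds form: C5-C4 and N8-C7.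

As drawn, from left to right, this step is a 1,3-dipolar cycloaddition of a nitrile imine to an alkyne.

Two matters are open, and I take them in turn. I fix my terms now. The setting, unless another is named: electronic energy, B3LYP-D3(BJ)/def2-SVP, the gas phase, with a barrier measured from the complex of the two partners. The bond orders are of Wiberg's kind, in the IAO basis.

I read the two distances, C5-C4 and N8-C7. Once 1% of the stretch of the path in which the bonds change lies behind, the electronic energy at B3LYP-D3(BJ)/def2-SVP in the gas phase has come to 5.5 kcal/mol above the complex of the two partners; C5-C4 measures 2.38 Å (bond order 0.11), N8-C7 measures 3.20 Å (0.03).

Where does the transition state lie? 9% of the stretch of the path in which the bonds change lies before the transition state. Judged by how far the bond changes have come at the transition state, 11% on average (under 40% early, over 60% late), the transition state is early; the per cent of the stretch says where it lies on the way, which is another measure.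

And how high is it? The calculation finds a 6.4 kcal/mol barrier in electronic energy above the complex of the two partners at B3LYP-D3(BJ)/def2-SVP in the gas phase. Beside it stands a 10.2 kcal/mol barrier in electronic energy above the complex of the two partners at ωB97M-V/def2-TZVP//B3LYP-D3(BJ)/def2-SVP in the gas phase.

Now the second matter. I hold both labels in view. Do C5-C4 and N8-C7 change together or one after the other? Along the path C5-C4 changes before N8-C7. C5-C4 has made half of its change by 23% of the stretch of the path in which the bonds change, and N8-C7 has made half of its change by 71% of that stretch. The path runs in two stages through a single transition state, with no minimum between them.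

I turn to N8 and C7 again, and to C5 and C4. Once 74% of the stretch of the path in which the bonds change lies behind, the electronic energy at B3LYP-D3(BJ)/def2-SVP in the gas phase has come to 39.3 kcal/mol below the complex of the two partners; C5-C4 measures 1.45 Å (bond order 1.10), N8-C7 measures 2.09 Å (0.67). At 74% of that stretch the path is not yet at its end: the energy there lies 64.7 kcal/mol above the minimum at the product end of the path. The calculation gives a -104.0 kcal/mol reaction energy in electronic energy between the minima at the two ends of the path at B3LYP-D3(BJ)/def2-SVP in the gas phase.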